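The question: how high is the barrier of the step below at each of four levels of theory, and what is the reaction energy at each?

The step as drawn is `C/[C:2](C1OCCO1)=[S+:4]\[O-:3].FC(F)(F)[C:5]#[CH:6]>>C[C@@:2]1(C2OCCO2)[S:4][O:3][CH:6]=[C:5]1C(F)(F)F`. In the first molecule, C2 carries a methyl group and a five-membered ring with two oxygen atoms, while S4 bears the positive formal charge and O3 the negative one. In the second molecule, C5 carries the trifluoromethyl group and C6 carries a hydrogen. The step drawn here, read from left to right, is a 1,3-dipolar cycloaddition of a sulfine (a thiocarbonyl oxide) to an alkyne. C2-C5 forms, O3-C6 forms, C2-S4 drops to a single bond and C5-C6 drops to a double bond. The product holds a ring of five atoms: C2, C5, C6, O3 and S4. At the saddle point, the reacting atoms form a ring of five atoms.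

The saddle point and the minima on both sides were optimised at B3LYP-D3(BJ)/def2-SVP, and each other level below is a single point on those geometries. How high is the saddle point at the level of the optimisation, and what is the reaction energy there? For the energies, what follows is electronic energy at B3LYP-D3(BJ)/def2-SVP in the gas phase wherever nothing else is named, with each barrier counted from the separated molecules. The calculation gives the step an 8.7 kcal/mol barrier in electronic energy above the separated molecules at B3LYP-D3(BJ)/def2-SVP in the gas phase. For the whole step there is a -73.1 kcal/mol reaction energy in electronic energy between the separate, relaxed molecules of the two sides at B3LYP-D3(BJ)/def2-SVP in the gas phase.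

What do the three other levels give, taken one basis set after another? The first single point yields an 11.5 kcal/mol barrier in electronic energy above the separated molecules at M06-2X/6-31G(d)//B3LYP-D3(BJ)/def2-SVP in the gas phase. The same structures then carry a -76.9 kcal/mol reaction energy in electronic energy between the separate, relaxed molecules of the two sides at M06-2X/6-31G(d)//B3LYP-D3(BJ)/def2-SVP in the gas phase. As for the shift, in electronic energy in the gas phase, the change from B3LYP-D3(BJ)/def2-SVP to M06-2X/6-31G(d)//B3LYP-D3(BJ)/def2-SVP raises the barrier, counted from the separated molecules, by 2.7 kcal/mol.

Next in the series stands a 14.4 kcal/mol barrier in electronic energy above the separated molecules at M06-2X/6-311+G(d,p)//B3LYP-D3(BJ)/def2-SVP in the gas phase. The step as a whole comes out with a -70.4 kcal/mol reaction energy in electronic energy between the separate, relaxed molecules of the two sides at M06-2X/6-311+G(d,p)//B3LYP-D3(BJ)/def2-SVP in the gas phase. For this single point, in electronic energy in the gas phase, the change from B3LYP-D3(BJ)/def2-SVP to M06-2X/6-311+G(d,p)//B3LYP-D3(BJ)/def2-SVP raises the barrier, counted from the separated molecules, by 5.7 kcal/mol.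

The last single point has a 20.6 kcal/mol barrier in electronic energy above the separated molecules at M06-2X/def2-TZVP//B3LYP-D3(BJ)/def2-SVP in the gas phase. Its counterpart for the whole step is a -59.6 kcal/mol reaction energy in electronic energy between the separate, relaxed molecules of the two sides at M06-2X/def2-TZVP//B3LYP-D3(BJ)/def2-SVP in the gas phase. Here, in electronic energy in the gas phase, the change from B3LYP-D3(BJ)/def2-SVP to M06-2X/def2-TZVP//B3LYP-D3(BJ)/def2-SVP raises the barrier, counted from the separated molecules, by 11.9 kcal/mol.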